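A: How far does the barrier of this step differ from one level of theory to another?

B: Let us start with the ring of six reacting atoms at the saddle point, the ring in which the bonds change, and with the reaction that builds it: `C[c:5]1o[c:1](C)[cH:6][cH:3]1.CCC[CH:4]=[O:2]>>CCC[C@H:4]1[C@@:5]2(C)O[C@:1](C)([CH:6]=[CH:3]2)[O:2]1`. Going round, that ring runs through C1, C6, C3, C5, C4 and O2. The step drawn here, read from left to right, is a hetero-Diels-Alder reaction of a diene with a heterodienophile. The molecule `C[c:5]1[cH:3][cH:6][c:1](C)o1` supplies C1, C6, C3 and C5, with one methyl group on C1 and another on C5. The molecule `CCC[CH:4]=[O:2]` supplies C4 and O2, the carbon and oxygen of its aldehyde group, and a propyl chain stands on C4. Two bonds form, C5-C4 and C1-O2. C4-O2 drops to a single bond. C3-C6 rises to a double bond, and C5-C3 and C6-C1 drop to single bonds. The transition state is exo.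

The saddle point and the minima on both sides were optimised at B3LYP-D3(BJ)/def2-SVP. Every other level is a single point on those geometries. How high is the barrier at the level of the geometries, and what reaction energy comes with it? What does each of the other levels give, and what shift does it bring?

The level is B3LYP-D3(BJ)/def2-SVP in the gas phase, the energies are given in electronic energy and a barrier is counted from the separated molecules, unless something else is named. The climb to the saddle point comes out as a 22.6 kcal/mol barrier at B3LYP-D3(BJ)/def2-SVP in the gas phase, in electronic energy, above the separated molecules. Beside it stands a reaction energy of 4.6 kcal/mol at B3LYP-D3(BJ)/def2-SVP in the gas phase, in electronic energy, between the separate, relaxed molecules of the two sides.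

Now take the dispersion term away from that level. The calculation then has a 30.4 kcal/mol barrier at B3LYP/def2-SVP//B3LYP-D3(BJ)/def2-SVP in the gas phase, in electronic energy, above the separated molecules. Beside it stands a reaction energy of 12.5 kcal/mol at B3LYP/def2-SVP//B3LYP-D3(BJ)/def2-SVP in the gas phase, in electronic energy, between the separate, relaxed molecules of the two sides. At B3LYP-D3(BJ)/def2-SVP, in electronic energy, the D3(BJ) dispersion term lowers the barrier, counted from the separated molecules, by 7.8 kcal/mol.

Two other levels pair one functional with two basis sets. The first of them gives a 23.6 kcal/mol barrier at M06-2X/6-311+G(d,p)//B3LYP-D3(BJ)/def2-SVP in the gas phase, in electronic energy, above the separated molecules. With it comes a reaction energy of 0.1 kcal/mol at M06-2X/6-311+G(d,p)//B3LYP-D3(BJ)/def2-SVP in the gas phase, in electronic energy, between the separate, relaxed molecules of the two sides. The second gives a 25.2 kcal/mol barrier at M06-2X/def2-TZVP//B3LYP-D3(BJ)/def2-SVP in the gas phase, in electronic energy, above the separated molecules. With it comes a reaction energy of 1.7 kcal/mol at M06-2X/def2-TZVP//B3LYP-D3(BJ)/def2-SVP in the gas phase, in electronic energy, between the separate, relaxed molecules of the two sides. Going from B3LYP-D3(BJ)/def2-SVP to M06-2X/def2-TZVP//B3LYP-D3(BJ)/def2-SVP, in electronic energy in the gas phase, raises the barrier, counted from the separated molecules, by 2.6 kcal/mol.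

The next level gives a 21.7 kcal/mol barrier at PBE0-D3(BJ)/def2-TZVP//B3LYP-D3(BJ)/def2-SVP in the gas phase, in electronic energy, above the separated molecules. Alongside stands a reaction energy of 0.2 kcal/mol at PBE0-D3(BJ)/def2-TZVP//B3LYP-D3(BJ)/def2-SVP in the gas phase, in electronic energy, between the separate, relaxed molecules of the two sides. Going from B3LYP-D3(BJ)/def2-SVP to PBE0-D3(BJ)/def2-TZVP//B3LYP-D3(BJ)/def2-SVP, in electronic energy in the gas phase, moves the barrier, counted from the separated molecules, by 0.9 kcal/mol: the two values count as about the same.

The last level gives a 23.8 kcal/mol barrier at ωB97X-D/def2-SVP//B3LYP-D3(BJ)/def2-SVP in the gas phase, in electronic energy, above the separated molecules. Alongside stands a reaction energy of 0.2 kcal/mol at ωB97X-D/def2-SVP//B3LYP-D3(BJ)/def2-SVP in the gas phase, in electronic energy, between the separate, relaxed molecules of the two sides. Going from B3LYP-D3(BJ)/def2-SVP to ωB97X-D/def2-SVP//B3LYP-D3(BJ)/def2-SVP, in electronic energy in the gas phase, raises the barrier, counted from the separated molecules, by 1.2 kcal/mol.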